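What sits at the reacting atoms of `C[C:9]#[N+:8][CH2-:7].C[C:6]#[C:4]C>>C[C:9]1=[N:8][CH2:7][C:4](C)=[C:6]1C`? You find a methyl group on C9, two hydrogens on C7, and one methyl group each on C6 and C4. The step drawn here, read from left to right, is a 1,3-dipolar cycloaddition of a nitrile ylide to an alkyne. Now take the two molecules in turn. In the ylide, C9 is triply bonded to N8, which carries the positive charge, and C7, joined to N8, carries the negative charge. The alkyne offers its triple bond between C6 and C4. Which bonds change? Two bonds form: C9-C6 and C7-C4, and C6-C4 drops to a double bond. What is new in the product? It is a neutral five-membered ring, in which C9 holds a double bond to N8 and C7 is a ring methylene.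

The geometries come from B3LYP-D3(BJ)/def2-SVP; the barriers, electronic energies in the gas phase, count from the separated molecules. This step's barrier is 9.7 kcal/mol at B3LYP-D3(BJ)/def2-SVP and 11.3 kcal/mol at B3LYP-D3(BJ)/def2-TZVP: it moves by +1.6 kcal/mol. Over 415 steps of the class, computed alike, that change has a median of +1.6 kcal/mol; its middle eight tenths run from +1.3 kcal/mol to +2.2 kcal/mol: this step lies inside that span. What carries over to a next step computed alike is the barrier at B3LYP-D3(BJ)/def2-SVP plus the class's median, with an allowance of 0.6 kcal/mol, as an estimate of the barrier at B3LYP-D3(BJ)/def2-TZVP: among the steps counted the allowance covered eight of ten or more. The bare distance between this step's two barriers is 1.6 kcal/mol; the median puts the sum at 11.3 kcal/mol, a distance of 0.0 kcal/mol: within the allowance. This step belongs to the 415 steps counted.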